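Looking at `CO[B:7](OC)[CH2:2]/[CH:6]=[CH:8]/Cl.FC(F)C[CH:5]=[O:1]>>CO[B:7](OC)[O:1][C@@H:5](CC(F)F)[C@H:8](Cl)[CH:6]=[CH2:2]`, the forecaster pictured a ring of six atoms in which B7 would bind O1 and C8 would attack C5. As drawn, from left to right, this step is an allylboration of an aldehyde. Partner A is `CO[B:7]([CH2:2]/[CH:6]=[CH:8]/Cl)OC`, which bears C2, C6, B7 and C8, and partner B is `[O:1]=[CH:5]CC(F)F`, which bears O1 and C5. Reading the drawing: C8-C5 and B7-O1 are the two bonds that form, and C2-B7 breaks. C6-C2 rises to a double bond, C8-C6 drops to a single bond, and O1-C5 drops to a single bond. The chlorine sits on C8, the two methoxy groups sit on B7, and the difluoromethyl group stands two bonds from C5.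

The forecaster reasoned that the boat form of this ring would be noticeably costlier than the alternative. It reasoned that the chlorine should make the allyl fragment a poorer nucleophile and should raise the barrier somewhat. The methoxy groups were thought to donate into the empty orbital of B7 and to weaken its Lewis acidity. The forecaster judged that binding of O1 to B7 would be less advanced and less stabilising than with a bare boron. The difluoromethyl group should make C5 more electrophilic, which would partly compensate. The forecaster concluded that the barrier would be higher than for a typical unsubstituted case, with the boat penalty expected on top.

For the geometry, the forecaster assumed a fairly synchronous step. B7-O1 should be well on its way to forming, C2-B7 should be stretched modestly, and C8-C5 should still be long. The forecaster concluded that the transition state would be central.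

Now the calculation. In the optimised saddle point the six atoms of the ring lie in a boat, and the structure has a single imaginary frequency of 336i cm-1. How long are the bonds there? Start at boron, on the oxygen side: the product end has B7-O1 at 1.37 Å at the product end of the path, and the saddle point has B7-O1 at 1.57 Å at the transition state. The forecast of 1.65 Å for B7-O1 was 0.08 Å too long, which counts as a hit. On the carbon side of boron, the path starts from C2-B7 at 1.59 Å at the reactant end of the path and reaches C2-B7 at 1.80 Å at the transition state. The forecast of 1.70 Å for C2-B7 was 0.10 Å too short, which counts as a hit. For the carbon-carbon bond the structure has C8-C5 at 2.28 Å, set against C8-C5 at 1.54 Å at the product end of the path.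

Charges are IAO charges and bond orders are Wiberg bond orders in the IAO basis, at B3LYP-D3(BJ)/def2-SVP. The saddle point carries a B7-O1 bond order of 0.68 at the transition state, a C2-B7 bond order of 0.63 and a C8-C5 bond order of 0.29. Counted as progress, B7-O1 has covered 63% of the way to its product bond order, while C2-B7 has covered 32% of the way to its product bond order. C8-C5 has covered 30% of the way to its product bond order. The three forming and breaking bonds have made 41% of their change in bond order on average, with a synchronicity of 0.74 at the transition state. On the overall look of the saddle point, the blind forecast that the transition state would be central holds: the saddle point is central. The path runs in one stage, and along the path B7-O1 changes before C2-B7.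

What does the imaginary mode do? C8-C5 makes up 62% of the stretching of the three forming and breaking bonds in the imaginary mode, and C2-B7 makes up 23% of the stretching of the three forming and breaking bonds in the imaginary mode. The remaining bond is this one: B7-O1 makes up 15% of the stretching of the three forming and breaking bonds in the imaginary mode.

What about charge between the two molecules? Partner B has given up 0.07 e of charge at the transition state, and partner A has taken up 0.07 e of charge at the transition state. On the frontier orbitals, the gap from the HOMO of partner B to the LUMO of partner A at B3LYP-D3(BJ)/def2-SVP, 7.6 eV, is larger than the gap from the HOMO of partner A to the LUMO of partner B at B3LYP-D3(BJ)/def2-SVP, 5.2 eV.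

Energies come at the end of these notes. The level is M06-2X/def2-TZVP//B3LYP-D3(BJ)/def2-SVP in the gas phase and the energies are given in electronic energy, unless something else is named; a barrier is counted from the separated molecules. How does the climb divide into its parts? The 39.9 kcal/mol of electronic energy to distort partner A, the 9.6 kcal/mol of electronic energy to distort partner B and the electronic interaction energy of -42.8 kcal/mol between them add up to the barrier of 6.7 kcal/mol in electronic energy above the separated molecules at B3LYP-D3(BJ)/def2-SVP in the gas phase. The electronic distortion energy of partner B at B3LYP-D3(BJ)/def2-SVP in the gas phase, 9.6 kcal/mol, is smaller than that of partner A, 39.9 kcal/mol. For the whole step the calculation arrives at a reaction energy in electronic energy between the separate, relaxed molecules of the two sides at M06-2X/def2-TZVP//B3LYP-D3(BJ)/def2-SVP in the gas phase that comes to -48.0 kcal/mol. Continuum media enter next. Going from the gas phase to the SMD (solvation model based on density) continuum model of toluene at B3LYP-D3(BJ)/def2-SVP, in electronic energy, raises the barrier, counted from the separated molecules, by 2.1 kcal/mol. Going from the gas phase to the SMD (solvation model based on density) continuum model of acetonitrile at B3LYP-D3(BJ)/def2-SVP, in electronic energy, raises the barrier, counted from the separated molecules, by 3.0 kcal/mol.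

Finally, the barrier across the methods: with the saddle point and the minima on both sides kept as optimised at B3LYP-D3(BJ)/def2-SVP, the barrier in electronic energy above the separated molecules in the gas phase comes to 6.7 kcal/mol at B3LYP-D3(BJ)/def2-SVP, 17.8 kcal/mol at B3LYP/6-31G(d), 13.3 kcal/mol at B3LYP-D3(BJ)/def2-TZVP, 10.1 kcal/mol at PBE0-D3(BJ)/def2-TZVP and 12.0 kcal/mol at M06-2X/def2-TZVP. The blind forecast of 17.0 kcal/mol for the barrier in electronic energy above the separated molecules at M06-2X/def2-TZVP//B3LYP-D3(BJ)/def2-SVP in the gas phase was 5.0 kcal/mol too high.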